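`CC[N+:2](=[CH2:7])[O-:4].CO/[CH:5]=[CH:6]/C>>CC[N:2]1[CH2:7][C@@H:5](OC)[C@H:6](C)[O:4]1`

`CC[N+:2](=[CH2:7])[O-:4].C/[CH:6]=[CH:5]/C(F)(F)F>>CC[N:2]1[CH2:7][C@@H:5](C(F)(F)F)[C@H:6](C)[O:4]1`

The pair shown is made of two reactions of a single class: each time, from left to right as drawn, a 1,3-dipolar cycloaddition of a nitrone to an alkene.

The same nitrone stands on the left-hand side of the methoxy member and of the trifluoromethyl member: N2 carries an ethyl group and the positive charge, a double bond to the methylene carbon C7, and a single bond to O4, which carries the negative charge. Beside it stands an alkene in each case, with a double bond between C5 and C6 and a methyl group on C6. On the right-hand side each member has one neutral molecule, a ring of five atoms running N2, C7, C5, C6, O4 and back to N2. Two bonds are new on that side: C7-C5 forms, and O4-C6 forms. C7-N2 drops to a single bond, C5-C6 drops to a single bond, and both charges are gone. The one group that is changed is the group on C5: a methoxy group, bound through its oxygen, in the methoxy member, and a trifluoromethyl group, bound through its carbon, in the trifluoromethyl member. It stands on C5 on both sides of each reaction: directly on an atom whose bonds change.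

Either member's reaction energy is a difference between the separate, relaxed molecules of the two sides: right-hand side less left-hand side; what is compared throughout is the electronic reaction energy in the gas phase; at neither level is a structure relaxed again: reactants and products stand as optimised at B3LYP-D3(BJ)/def2-SVP; lower means further towards the negative; at 1.0 kcal/mol or less apart, two reaction energies are too close to call. The reaction energies at M06-2X/def2-TZVP are -31.4 kcal/mol (the methoxy member) and -35.8 kcal/mol (the trifluoromethyl member): a difference of 4.4 kcal/mol, and the trifluoromethyl member lies lower. Taken at ωB97M-V/def2-TZVP, the reaction energy is -33.2 kcal/mol in the methoxy member's case and -37.1 kcal/mol in the trifluoromethyl member's, so that the trifluoromethyl member lies 3.9 kcal/mol lower. Run the trifluoromethyl member's reaction forwards and the methoxy member's backwards, on paper: the energy of that exchange is the trifluoromethyl member's reaction energy less the methoxy member's. Putting ωB97M-V/def2-TZVP in place of M06-2X/def2-TZVP shifts the methoxy member's reaction energy by -1.8 kcal/mol and the trifluoromethyl member's by -1.3 kcal/mol: the difference goes from -4.4 kcal/mol to -3.9 kcal/mol, a change of 0.5 kcal/mol. The count for this class covers 534 pairs built from 643 reactions: a reaction energy shifts by 1.7 kcal/mol in the median, a difference by 0.3 kcal/mol (sizes only); eight in ten differences change by 0.6 kcal/mol at most; of 381 pairs with a lower member at M06-2X/def2-TZVP, that member is still the lower at ωB97M-V/def2-TZVP in 357, the other one in none, and the call is too close in 24; the pairs counted for the class include this pair. In the case of one more pair from this class, the difference at M06-2X/def2-TZVP serves as the estimate at ωB97M-V/def2-TZVP, to within 0.6 kcal/mol eight times out of ten; of the 381 ranked pairs the ranking survives in 357; for a single reaction energy the median shift is 1.7 kcal/mol: at least twice a difference's 0.3 kcal/mol; the counts compare one setting with the other and give no verdict on either level. Carried over unchanged, this pair's difference would be off by 0.5 kcal/mol, within the 0.6 kcal/mol allowed; and the trifluoromethyl member keeps the lower reaction energy from M06-2X/def2-TZVP to ωB97M-V/def2-TZVP.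

How often such an estimate holds was counted on some computed cases of the class; for further cases it may hold less often.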